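Start with what the drawing tells you: `CCC/[C:5](C)=[S+:4]/[O-:9].FC[C:3]#[CH:8]>>CCC[C@@:5]1(C)[S:4][O:9][C:3](CF)=[CH:8]1`. What sits on the reacting atoms? On the left, C5 carries a propyl group and a methyl group and is joined by a double bond to S4. S4 bears a formal positive charge and is bonded to O9, which bears a formal negative charge. On the right, C3 carries the fluoromethyl group, and C8, at the other end of the triple bond, carries a hydrogen. Now read the product. C5 is joined to C8 and O9 to C3, so a ring of five atoms closes: C5, S4, O9, C3 and C8. Two bonds form, C5-C8 and O9-C3. C5-S4 drops to a single bond, and C8-C3 is drawn as a double bond in the product.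

The step drawn here, read from left to right, is a 1,3-dipolar cycloaddition of a sulfine (a thiocarbonyl oxide) to an alkyne. This sulfine has two forms, and this step starts from the one with the larger group on carbon across from the oxygen; its barrier and reaction energy count from that form alone.

What is still open? How high is the saddle point between these two ends? Is there one number for that height, or several? And where does the step lead?

You need a convention before any energy: unless the sentence names something else, read every energy as electronic energy at ωB97M-V/def2-TZVP on geometries from B3LYP-D3(BJ)/def2-SVP in the gas phase and every barrier as measured from the separated molecules. On that footing, the calculation gives a barrier of 21.1 kcal/mol above the separated molecules, in electronic energy at ωB97M-V/def2-TZVP//B3LYP-D3(BJ)/def2-SVP in the gas phase.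

How many numbers can you quote for this one saddle point? Lay the levels side by side: with the saddle point and the minima on both sides kept as optimised at B3LYP-D3(BJ)/def2-SVP, the barrier in electronic energy above the separated molecules in the gas phase comes to 11.4 kcal/mol at B3LYP-D3(BJ)/def2-SVP, 16.2 kcal/mol at M06-2X/6-311+G(d,p), 17.9 kcal/mol at PBE0-D3(BJ)/def2-TZVP and 21.1 kcal/mol at ωB97M-V/def2-TZVP.

Now measure against the level that supplied the geometries. Take the hybrid meta functional of the set: from B3LYP-D3(BJ)/def2-SVP to M06-2X/6-311+G(d,p)//B3LYP-D3(BJ)/def2-SVP the barrier, counted from the separated molecules, rises by 4.8 kcal/mol; both barriers are in electronic energy in the gas phase. Then take the remaining one: from B3LYP-D3(BJ)/def2-SVP to PBE0-D3(BJ)/def2-TZVP//B3LYP-D3(BJ)/def2-SVP the barrier, counted from the separated molecules, rises by 6.5 kcal/mol; both barriers are in electronic energy in the gas phase.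

Where does the step lead?

The step has a reaction energy that comes to -55.5 kcal/mol between the minima at the two ends of the path, in electronic energy at B3LYP-D3(BJ)/def2-SVP in the gas phase. It shows a reaction energy that comes to -46.4 kcal/mol between the minima at the two ends of the path, in electronic energy at ωB97M-V/def2-TZVP//B3LYP-D3(BJ)/def2-SVP in the gas phase.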